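Start at the reactant end of the path, with the whole step as drawn: `CC[C:6](=[O:3])[C@@:5](OC)([O-:9])[CH2:1]C(C)C>>CC[C@@:6]([O-:3])([C:5](OC)=[O:9])[CH2:1]C(C)C`. Read the left side as a synthetic chemist reads any drawing, atom by atom. C5 has four single bonds: to the negative oxygen O9, to the oxygen of the methoxy group, to C6 and to C1, the methylene carbon of a branched alkyl chain. C6 has three partners: O3 through a double bond, an ethyl group and C5. Now the right side. C6 has four single bonds, to the negative oxygen O3, to the ethyl group, to C5 and to C1. C5 has three partners: O9 through a double bond, the oxygen of the methoxy group and C6. On the left the chain hangs on the carbon that bears the methoxy group; on the right it hangs on the carbon that bears the ethyl group. The stereocentre stands at C5 on the left and at C6 on the right. C5 and C6 stay bonded to each other, and the methoxy group, the ethyl group and the chain beyond C1 come through unchanged.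

As drawn, from left to right, this step is a 1,2-shift of a carbon group in the alkoxide adduct of an aliphatic 1,2-diketone, the migration step of the benzilic ester rearrangement.

Two bonds are at stake in the drawing: C1-C6 forms and C5-C1 breaks. Around them, O9-C5 rises to a double bond and C6-O3 drops to a single bond. So one carbon group changes its home, and the charge moves from O9 to O3.

For the calculation, here the level is B3LYP-D3(BJ)/ma-def2-SVP (with p functions on hydrogen) in a conductor-like polarizable continuum model of water, energies are told in electronic energy and a barrier is measured from the minimum at the reactant end of the path, save where something else is named; the geometries were optimised in that medium too. For the bonds, the bond orders are of Wiberg's kind, in the IAO basis.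

Look at C1, the carbon that has to pass from C5 to C6: 25% of the way along the stretch of the path in which the bonds change, the electronic energy at B3LYP-D3(BJ)/ma-def2-SVP (with p functions on hydrogen) in a conductor-like polarizable continuum model of water lies 16.2 kcal/mol above the minimum at the reactant end of the path; C1-C6 measures 2.34 Å (bond order 0.09), C5-C1 measures 1.86 Å (0.68).

Where does the transition state lie? The transition state is reached at 46% of the stretch of the path in which the bonds change. How high does the energy stand there? The calculation puts the climb at a barrier of 20.6 kcal/mol at B3LYP-D3(BJ)/ma-def2-SVP (with p functions on hydrogen) in a conductor-like polarizable continuum model of water, in electronic energy, above the minimum at the reactant end of the path, beside a barrier of 24.0 kcal/mol at ωB97M-V/def2-TZVP//B3LYP-D3(BJ)/ma-def2-SVP (with p functions on hydrogen) in a conductor-like polarizable continuum model of water, in electronic energy, above the minimum at the reactant end of the path. Is that transition state early, central or late? Judged by how far the bond changes have come at the transition state, 45% on average (under 40% early, over 60% late), the transition state is central; the per cent of the stretch says where it lies on the way, which is another measure. The path runs in one stage.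

Stay with C1, now with C1-C6 and C5-C1 by name: 74% of the way along the stretch of the path in which the bonds change, the electronic energy at B3LYP-D3(BJ)/ma-def2-SVP (with p functions on hydrogen) in a conductor-like polarizable continuum model of water lies 14.5 kcal/mol above the minimum at the reactant end of the path; C1-C6 measures 1.96 Å (bond order 0.64), C5-C1 measures 2.36 Å (0.10). The path goes on beyond the point at 74% of that stretch: the energy there is still 19.4 kcal/mol above the minimum at the product end of the path. The step as drawn carries a reaction energy of -4.9 kcal/mol at B3LYP-D3(BJ)/ma-def2-SVP (with p functions on hydrogen) in a conductor-like polarizable continuum model of water, in electronic energy, between the minima at the two ends of the path.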